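Bonds to make and break in `COc1cccc([C:9]#[N+:5][N-:1]/[C:4](OC)=[N:3]/C)c1>>COc1cccc(-[c:9]2[n:3](C)[c:4](OC)[n:1][n:5]2)c1`: C9-N3 has to form, it is the one new bond, and no bond is drawn as breaking. The atoms run as a chain, C9, N5, N1, C4, N3, with the formal plus on N5 and the formal minus on N1. N3 carries the methyl group, C4 the methoxy group and C9 the methoxyphenyl ring, so joining the two chain ends closes a ring. The product `COc1cccc(-[c:9]2[n:5][n:1][c:4](OC)[n:3]2C)c1` has a five-membered ring. With its bonds written out as alternating single and double, N1-C4 rises to a double bond and C4-N3 drops to a single bond, while C9-N5 starts as a triple bond and ends as a ring bond.

The step drawn here, read from left to right, is a ring closure of an N-imidoyl nitrile imine to a 4H-1,2,4-triazole.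

Open points for later me: how high is the barrier, counted from where, and how far does it move with the method and the medium?

Energies are given in electronic energy at ωB97M-V/def2-TZVP//B3LYP-D3(BJ)/def2-SVP in the gas phase and a barrier is counted from the reactant at its lowest located minimum, unless something else is named. On that footing the saddle point stands at a barrier of 4.7 kcal/mol above the reactant at its lowest located minimum, in electronic energy at ωB97M-V/def2-TZVP//B3LYP-D3(BJ)/def2-SVP in the gas phase.

Now the zero. The minimum at the reactant end of the path is a starting point of its own, and from there the same saddle point has a barrier of 4.6 kcal/mol above the minimum at the reactant end of the path, in electronic energy at ωB97M-V/def2-TZVP//B3LYP-D3(BJ)/def2-SVP in the gas phase.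

Next, the method, with the geometries held fixed: level after level on the same structures (the saddle point and the minima on both sides, from B3LYP-D3(BJ)/def2-SVP), the barrier in electronic energy above the reactant at its lowest located minimum in the gas phase reads 5.6 kcal/mol at B3LYP-D3(BJ)/def2-SVP, 6.3 kcal/mol at M06-2X/6-31G(d), 5.7 kcal/mol at ωB97X-D/def2-SVP and 4.7 kcal/mol at ωB97M-V/def2-TZVP. Taking the geometry's own level as the reference, in electronic energy in the gas phase, the change from B3LYP-D3(BJ)/def2-SVP to M06-2X/6-31G(d)//B3LYP-D3(BJ)/def2-SVP moves the barrier, counted from the reactant at its lowest located minimum, by 0.7 kcal/mol: the two values count as about the same. For the other functional on the same basis set as that reference, in electronic energy in the gas phase, the change from B3LYP-D3(BJ)/def2-SVP to ωB97X-D/def2-SVP//B3LYP-D3(BJ)/def2-SVP moves the barrier, counted from the reactant at its lowest located minimum, by 0.1 kcal/mol: the two values count as about the same.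

Last, the continuum media, one solvent at a time. The barrier, counted from the reactant at its lowest located minimum, moves by 0.9 kcal/mol on the way from the gas phase into a conductor-like polarizable continuum model of acetonitrile, at B3LYP-D3(BJ)/def2-SVP, in electronic energy: the two values count as about the same. With the second model of that solvent, the barrier, counted from the reactant at its lowest located minimum, rises by 1.2 kcal/mol on the way from the gas phase into the SMD (solvation model based on density) continuum model of acetonitrile, at B3LYP-D3(BJ)/def2-SVP, in electronic energy. The barrier, counted from the reactant at its lowest located minimum, moves by 0.5 kcal/mol on the way from the gas phase into a conductor-like polarizable continuum model of toluene, at B3LYP-D3(BJ)/def2-SVP, in electronic energy: the two values count as about the same. And for the second model of this other solvent, the barrier, counted from the reactant at its lowest located minimum, moves by 0.9 kcal/mol on the way from the gas phase into the SMD (solvation model based on density) continuum model of toluene, at B3LYP-D3(BJ)/def2-SVP, in electronic energy: the two values count as about the same.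

Where does the step lead? The closure has a -49.5 kcal/mol reaction energy between the minima at the two ends of the path, in electronic energy at B3LYP-D3(BJ)/def2-SVP in the gas phase. The closure shows a -57.3 kcal/mol reaction energy between the minima at the two ends of the path, in electronic energy at ωB97M-V/def2-TZVP//B3LYP-D3(BJ)/def2-SVP in the gas phase.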